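Look at what sits on the reacting atoms in the reaction as drawn: `CC(C)/[CH:7]=[S+:1]/[O-:3].C[C:9]#[CH:4]>>CC(C)[C@@H:7]1[S:1][O:3][CH:4]=[C:9]1C`. As drawn, from left to right, this step is a 1,3-dipolar cycloaddition of a sulfine (a thiocarbonyl oxide) to an alkyne.

Start with the left-hand molecule. What does C7 carry? An isopropyl group, one hydrogen and a double bond to S1. S1 bears a formal positive charge and has no carbon substituent beyond C7. It is bonded to O3, which bears a formal negative charge and nothing else. You therefore have a chain of three reacting atoms, C7, S1 and O3, with an alkyl group at the carbon end and the oxygen at the other end.

Now take the partner, propyne. Its triple bond joins C9 and C4. C9 carries a methyl group and C4 carries a hydrogen, so the two ends of the alkyne differ as drawn. Which end of the chain meets which end of the alkyne? The drawn product tells you: C7 is joined to C9, the carbon with the methyl group, and O3 is joined to C4, the carbon with the hydrogen.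

Which bonds change? Two bonds form, C7-C9 and O3-C4. C7-S1 drops to a single bond, and C9-C4 drops to a double bond.

What is new in the product? A ring runs through C7, S1, O3, C4 and C9, and no formal charge remains on it. C7 now bears four different substituents: its hydrogen, the isopropyl group, S1 and C9. The drawing gives this centre one definite configuration.

Counted from the separated molecules; in this class two molecules meet at the saddle point; all at B3LYP-D3(BJ)/def2-SVP in the gas phase, the geometries and harmonic frequencies too. The energy that vibrations keep at absolute zero, the zero-point energy, differs between starting point and saddle point: that difference is added. This reaction's barrier: 13.8 kcal/mol in electronic energy, 15.2 kcal/mol with zero-point energy; the correction is +1.4 kcal/mol. 615 reactions counted for the class: a median correction of +1.0 kcal/mol, four in five between +0.7 kcal/mol and +1.3 kcal/mol. For a further reaction of the class: its electronic barrier plus 1.0 kcal/mol, margin 0.3 kcal/mol: enough in at least four of five counted reactions. Here: 13.8 kcal/mol plus 1.0 kcal/mol makes 14.8 kcal/mol, against 15.2 kcal/mol computed: 0.4 kcal/mol apart, outside the margin. Oxidised sulfur needs a larger basis than def2-SVP. With the geometries unchanged, a better level, ωB97M-V/def2-TZVP, gives this step an electronic barrier of 24.5 kcal/mol.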